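Straight from the drawing, `COC[C:6]#[N+:5][N-:3]/[CH:8]=[N:1]/C>>COC[c:6]1[n:1](C)[cH:8][n:3][n:5]1`: a methoxymethyl group sits on C6, a methyl group on N1, and a lone hydrogen on C8.

The step drawn here, read from left to right, is a ring closure of an N-imidoyl nitrile imine to a 4H-1,2,4-triazole.

Left side: an open chain, the nitrile imine, running C6, N5, N3, C8, N1, with a formal plus on N5 and a formal minus on N3. C6 is triple-bonded to N5, and C8 is double-bonded to N1. Right side: the triazole, a five-membered ring of three nitrogens and two carbons, with no formal charges. The one new bond is C6-N1, which joins the two ends of the chain and closes the ring. No connection between atoms is gone. Written with localised bonds, the ring has these changes: N3-C8 rises to a double bond, C8-N1 drops to a single bond, and C6-N5 goes from triple to double. N1 now has three single-bond partners: C6, C8 and its methyl carbon.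

The comparison is of electronic energies in the gas phase; the geometries come from B3LYP-D3(BJ)/def2-SVP and stay the same at both levels; reaction energies are differences between the reactant and the product, each at its lowest located minimum.

From B3LYP-D3(BJ)/def2-SVP to B3LYP-D3(BJ)/def2-TZVP this step's reaction energy goes from -55.4 kcal/mol to -54.0 kcal/mol: the reaction energy shifts by +1.4 kcal/mol.

Among the 33 steps counted for this class, the shift has its median at +1.2 kcal/mol; +1.0 kcal/mol to +2.2 kcal/mol holds eight of ten; among those counted, this step lies inside that span.

As to a further step of the class, the class's rule gives its reaction energy at B3LYP-D3(BJ)/def2-TZVP as the one at B3LYP-D3(BJ)/def2-SVP plus 1.2 kcal/mol, usually to within 1.0 kcal/mol, that span's farthest reach from its median; it is the shift's spread that the margin measures: how near either level comes to the true value is another matter.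

This step by the rule: -55.4 kcal/mol plus 1.2 kcal/mol comes to -54.2 kcal/mol, against -54.0 kcal/mol at B3LYP-D3(BJ)/def2-TZVP, a gap of 0.2 kcal/mol, inside the margin.

How often such an estimate holds was counted on some computed cases of the class; for further cases it may hold less often.

This step's reaction energy is better taken from ωB97M-V/def2-TZVP, which on the same geometries gives -63.8 kcal/mol.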